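Which groups sit on the reacting atoms of `C[C:3](=[CH2:2])[C-:4](c1ccccc1F)[N+:7](C)=[CH2:5]>>C[C:3]1=[C:4](c2ccccc2F)[N:7](C)[CH2:5][CH2:2]1`? C4 bears an ortho-fluorophenyl ring and the formal negative charge, and it is bonded to both C3 and N7. N7 bears a methyl group and the formal positive charge. C3 bears a methyl group. C2 and C5 are methylene ends, each with two hydrogens.

The step drawn here, read from left to right, is a 1,5-electrocyclisation of a C-vinyl azomethine ylide.

What is the molecule on the left? It is an open chain of five atoms in the order C2, C3, C4, N7, C5, neutral overall, with a double bond at each end.

What is the molecule on the right? It is a ring of five atoms, N7 among them, with no formal charge on any atom and one carbon-carbon double bond.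

Which bonds are new and which are gone? C5-C2 forms and closes the ring, joining the two methylene ends. As drawn, no bond is lost outright. C4-C3 rises to a double bond. N7-C5 drops to a single bond, and C3-C2 drops to a single bond.

All energies are electronic energies in the gas phase; one set of geometries, optimised at B3LYP-D3(BJ)/def2-SVP, serves both levels; by reaction energy is meant the difference between the reactant and the product, each at its lowest located minimum.

This step's reaction energy is -45.7 kcal/mol at M06-2X/def2-TZVP and -49.9 kcal/mol at ωB97M-V/def2-TZVP: the reaction energy shifts by -4.2 kcal/mol.

Among the 169 steps counted for this class, the shift has a median of -3.5 kcal/mol, eight of ten from -4.4 kcal/mol to -2.1 kcal/mol; among those counted, this step lies inside that span.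

For a further step in this class, take 3.5 kcal/mol off its reaction energy at M06-2X/def2-TZVP to estimate the one at ωB97M-V/def2-TZVP, allowing 1.4 kcal/mol, as far as that span reaches from the median; what the margin covers is the shift's spread among the counted steps, not the error of either level.

On this step: -45.7 kcal/mol less 3.5 kcal/mol gives -49.2 kcal/mol, against -49.9 kcal/mol at ωB97M-V/def2-TZVP, a gap of 0.7 kcal/mol, inside the margin; taken over unchanged, the value at M06-2X/def2-TZVP would lie 4.2 kcal/mol from the one at ωB97M-V/def2-TZVP.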